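A forecaster could see the drawn structures of this step, the bonds that change, the level and the medium, and could see no number of the calculation. The step as drawn runs `CCC[CH:8]=[O+:9][BH-:7](C)C>>CCC[CH2:8][O:9][B:7](C)C`. As drawn, from left to right, this step is a hydride shift from boron to carbon in the Lewis adduct of a borane and a carbonyl compound. On the left, C8 carries a propyl chain and one hydrogen and is double-bonded to O9, which bears a formal positive charge. O9 is also bonded to B7, which bears a formal negative charge and holds H7 and two methyl groups. The boron atom thus has four neighbours on the left and three on the right. On the right, both formal charges are gone: the former H7 is bonded to C8, C8 has two hydrogens, and O9 links C8 and B7 through single bonds as drawn. C8 has three neighbours on the left and four on the right. H7-C8 forms and B7-H7 breaks. C8-O9 drops to a single bond. The drawing leaves O9 bonded to B7 on both sides.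

The forecaster reasoned that the bridge through O9 left the hydride only a short swing over to C8. It thought that this hydride would travel between two atoms already held at short range. The forecaster judged that coordination at oxygen should strongly activate the carbonyl carbon and that the propyl chain should blunt this only weakly. The forecaster thought that the two methyl groups on boron would loosen the hold on the hydride slightly. The forecaster argued that a charge-separated complex should collapse to a neutral product with a strong boron-oxygen bond. It concluded that the step should be strongly exothermic. The forecaster inferred that this driving force should bring an early transition state. It pictured the boron-hydrogen bond as stretched and the new carbon-hydrogen bond as still long there. The forecaster concluded that these points should fix a barrier above the complex and a distance for each of the two bonds at the saddle point.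

Turning from the drawing to the calculation, the level is ωB97M-V/def2-TZVP//B3LYP-D3(BJ)/def2-SVP in the gas phase and the energies are given in electronic energy, unless something else is named; a barrier is counted from the minimum at the reactant end of the path. The calculation gives a -44.3 kcal/mol reaction energy in electronic energy between the minima at the two ends of the path at ωB97M-V/def2-TZVP//B3LYP-D3(BJ)/def2-SVP in the gas phase. The climb from the complex comes out as an 11.6 kcal/mol barrier in electronic energy above the minimum at the reactant end of the path at ωB97M-V/def2-TZVP//B3LYP-D3(BJ)/def2-SVP in the gas phase. The blind forecast of 12.0 kcal/mol for the barrier in electronic energy above the minimum at the reactant end of the path at ωB97M-V/def2-TZVP//B3LYP-D3(BJ)/def2-SVP in the gas phase came out 0.4 kcal/mol too high, which counts as a hit.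

The geometry comes next. On the boron side, the optimised structures have B7-H7 measuring 1.23 Å at the reactant end of the path and B7-H7 measuring 1.26 Å at the transition state. The forecast of 1.38 Å for B7-H7 came out 0.12 Å too long. The carbon side of the moving hydrogen shows H7-C8 measuring 1.11 Å at the product end of the path and H7-C8 measuring 1.94 Å at the transition state. The forecast of 1.42 Å for H7-C8 came out 0.52 Å too short.

The electronic structure of the saddle region is the remaining question. For this part of the account, the bond orders are of Wiberg's kind, in the IAO basis and the charges are IAO charges, at B3LYP-D3(BJ)/def2-SVP. The bonds to the moving hydrogen carry a bond order of 0.09 for H7-C8 at the transition state and a bond order of 0.80 for B7-H7. On the oxygen side stand a bond order of 1.53 for C8-O9 and a bond order of 0.41 for B7-O9. The boron atom carries 0.09 e on B7 at the reactant end of the path and 0.16 e on B7 at the transition state. The moving hydrogen carries -0.07 e on H7 at the reactant end of the path and -0.02 e on H7 at the transition state. The carbonyl carbon carries 0.29 e on C8 at the reactant end of the path and 0.31 e on C8 at the transition state. Along the path the bonds change in one stage. H7-C8 has covered 10% of the way to its product bond order at the transition state, and B7-H7 has covered 15% of the way to its product bond order. The two forming and breaking bonds have made 12% of their change in bond order on average, with a synchronicity of 0.78 at the transition state. As for the look of the transition state, the blind forecast that the transition state would be early holds: this is an early transition state.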